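Student: When somebody quotes a barrier for this cycloaddition, how high is it, and what does the number depend on?

Tutor: Let us read the structures before any number. The diene `Cl[C:8]([CH:3]=[CH2:9])=[CH2:4]` is a chain of four carbon atoms, C9, C3, C8 and C4. Its two ends, C9 and C4, are methylene groups. C8 carries the chlorine atom and C3 carries a hydrogen atom. The other molecule, `C1CC1[CH:2]=[O:6]`, is an aldehyde: C2 is doubly bonded to O6 and holds a cyclopropyl ring and a hydrogen atom. So the chlorine sits next to C4, and the cyclopropyl ring sits directly on C2.

Now look at the product `Cl[C:8]1=[CH:3][CH2:9][C@H:2](C2CC2)[O:6][CH2:4]1`. C9-C2 forms and C4-O6 forms, which gives two new bonds. C9-C3 drops to a single bond, C8-C4 drops to a single bond, and C2-O6 drops to a single bond, while C3-C8 rises to a double bond. At the saddle point the reacting atoms form a ring of six atoms, and its shape is endo.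

The saddle point and the minima on both sides were optimised at B3LYP-D3(BJ)/def2-SVP; each other level is a single point on those structures. A word on conventions: what follows is electronic energy at B3LYP-D3(BJ)/def2-SVP in the gas phase wherever nothing else is named, with each barrier counted from the separated molecules.

How high is the climb at the geometry's own level? The calculation finds a barrier of 25.1 kcal/mol in electronic energy above the separated molecules at B3LYP-D3(BJ)/def2-SVP in the gas phase. For the whole step it gives a -24.6 kcal/mol reaction energy in electronic energy between the separate, relaxed molecules of the two sides at B3LYP-D3(BJ)/def2-SVP in the gas phase.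

What does the same name without the dispersion term give? There the result is a barrier of 32.7 kcal/mol in electronic energy above the separated molecules at B3LYP/def2-SVP//B3LYP-D3(BJ)/def2-SVP in the gas phase. The step as a whole comes out as a -18.8 kcal/mol reaction energy in electronic energy between the separate, relaxed molecules of the two sides at B3LYP/def2-SVP//B3LYP-D3(BJ)/def2-SVP in the gas phase. On the part of that term, at B3LYP-D3(BJ)/def2-SVP, in electronic energy, the D3(BJ) dispersion term lowers the barrier, counted from the separated molecules, by 7.6 kcal/mol.

What comes from the third level? The single points yield a barrier of 24.8 kcal/mol in electronic energy above the separated molecules at PBE0-D3(BJ)/def2-TZVP//B3LYP-D3(BJ)/def2-SVP in the gas phase. Beside it stands a -28.0 kcal/mol reaction energy in electronic energy between the separate, relaxed molecules of the two sides at PBE0-D3(BJ)/def2-TZVP//B3LYP-D3(BJ)/def2-SVP in the gas phase. As for the shift against the geometry's own level, in electronic energy in the gas phase, the change from B3LYP-D3(BJ)/def2-SVP to PBE0-D3(BJ)/def2-TZVP//B3LYP-D3(BJ)/def2-SVP moves the barrier, counted from the separated molecules, by 0.3 kcal/mol, which counts as about the same.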